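`C[C:4]1(C)[O:1][CH:5]=[C:6]1C(=O)C(F)(F)F>>C[C:4](C)=[C:6](C(=O)C(F)(F)F)[CH:5]=[O:1]`

`C[C:4]1(C)[O:1][CH:5]=[C:6]1c1cccc(C#N)c1>>C[C:4](C)=[C:6](c1cccc(C#N)c1)[CH:5]=[O:1]`

The two reactions shown share their class: either one, taken from left to right as drawn, is a four-electron ring opening of a 2H-oxete.

What is the same in both reactions is the core on the left-hand side: a four-membered ring of one oxygen and three carbons, with one double bond in the ring and one ring carbon carrying two methyl groups. On the right-hand side of each, that ring is gone and an open-chain aldehyde stands in its place. Now the labels. O1 is bonded to C4 and C5, C4 holds the two methyl groups, C5 holds one hydrogen, and C6 is the carbon double-bonded to C5. The O1-C4 bond breaks. O1-C5 rises to a double bond, and C5 is now the aldehyde carbon. C6-C4 rises to a double bond. C5-C6 drops to a single bond. The two members part at one group, and it sits on C6. In the trifluoroacetyl member, C6 carries a trifluoroacetyl group, bonded through its carbonyl carbon. In the 3-cyanophenyl member, C6 carries a 3-cyanophenyl group, bonded through a carbon of the benzene ring, with the cyano group at the meta position of that ring. On both sides of each reaction the group stands directly on C6, an atom whose bonds change.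

The four numbers rest on the structures optimised at B3LYP-D3(BJ)/def2-SVP; either member's reaction energy is a difference between the reactant and the product, each at its lowest located minimum: right-hand side less left-hand side; reaction energies are ranked with their signs, the more negative being the lower, and not ranked at 1.0 kcal/mol or less apart; what is compared throughout is the electronic reaction energy in the gas phase.

At B3LYP-D3(BJ)/def2-SVP the trifluoroacetyl member shows a reaction energy of -13.3 kcal/mol, the 3-cyanophenyl member one of -18.6 kcal/mol; the two differ by 5.3 kcal/mol, with the 3-cyanophenyl member the lower.

Taken at B3LYP-D3(BJ)/def2-TZVP, the reaction energy is -13.0 kcal/mol in the trifluoroacetyl member's case and -19.5 kcal/mol in the 3-cyanophenyl member's: the 3-cyanophenyl member is lower in reaction energy by 6.5 kcal/mol.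

Subtracting the trifluoroacetyl member's reaction energy from the 3-cyanophenyl member's gives the energy of a formal exchange: the 3-cyanophenyl member's reaction forwards, the trifluoroacetyl member's backwards.

The shifts from B3LYP-D3(BJ)/def2-SVP to B3LYP-D3(BJ)/def2-TZVP are +0.3 kcal/mol (the trifluoroacetyl member) and -0.9 kcal/mol (the 3-cyanophenyl member); that takes the difference from -5.3 kcal/mol to -6.5 kcal/mol: a change of 1.2 kcal/mol.

The count for this class covers 368 pairs built from 264 reactions: the median sizes are 0.9 kcal/mol for the shift of a reaction energy and 0.6 kcal/mol for the change of a difference; in eight pairs out of ten the change stays at 1.2 kcal/mol or less; 303 pairs can be ranked at B3LYP-D3(BJ)/def2-SVP, and at B3LYP-D3(BJ)/def2-TZVP the ranking is unchanged in 286, reversed in none and lost, as too close, in 17; this pair is part of that count.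

In the case of one more pair from this class, take the difference at B3LYP-D3(BJ)/def2-TZVP to be its value at B3LYP-D3(BJ)/def2-SVP: within 1.2 kcal/mol of that value eight times out of ten; the ranking is kept in 286 of 303 ranked pairs; single reaction energies are shifted more, but less than twice as much: 0.9 kcal/mol against 0.6 kcal/mol in the median; whether either level is right in itself, these counts do not say.

For this pair the rule is off by 1.2 kcal/mol, a miss within the 1.2 kcal/mol that covers eight pairs in ten; at B3LYP-D3(BJ)/def2-SVP as at B3LYP-D3(BJ)/def2-TZVP, the lower reaction energy belongs to the 3-cyanophenyl member.

How often such an estimate holds was counted on some computed cases of the class; for further cases it may hold less often.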